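Which bonds have to be made and broken in `O=c1o[cH:1][cH:8][cH:2][cH:6]1.Fc1c(F)c(F)c([CH:3]=[CH2:9])c(F)c1F>>O=C1O[C@H:1]2[CH:8]=[CH:2][C@@H:6]1[CH2:9][C@H:3]2c1c(F)c(F)c(F)c(F)c1F`? C6-C9 forms and C1-C3 forms, and these are the two new bonds. No atom leaves, and no bond is drawn as broken. C1 carries the ring oxygen, C6 carries the carbonyl carbon, C3 bears the pentafluorophenyl group and C9 is the methylene end of the vinyl group. Within the skeletons, C9-C3 drops to a single bond, C8-C1 drops to a single bond, C6-C2 drops to a single bond, and C2-C8 rises to a double bond. The step drawn here, read from left to right, is a Diels-Alder reaction of a 2-pyrone with an alkene.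

What has to be known before anyone quotes a number for this step? How high is the barrier, what is the reaction energy, and how far do the two numbers differ from level to level? A sceptic asks first where the structures came from. The saddle point and the minima on both sides were optimised at B3LYP-D3(BJ)/def2-SVP, and every other level here is a single point on those structures. The level is B3LYP-D3(BJ)/def2-SVP in the gas phase and the energies are given in electronic energy, unless something else is named; a barrier is counted from the separated molecules.

What does the level of the optimisation give for itself? The calculation finds a barrier of 15.5 kcal/mol in electronic energy above the separated molecules at B3LYP-D3(BJ)/def2-SVP in the gas phase. For the step as a whole, it yields a -23.1 kcal/mol reaction energy in electronic energy between the separate, relaxed molecules of the two sides at B3LYP-D3(BJ)/def2-SVP in the gas phase.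

The first level to test has the same name before the slash and another basis set behind it. Here the step shows a barrier of 15.2 kcal/mol in electronic energy above the separated molecules at B3LYP-D3(BJ)/6-31G(d)//B3LYP-D3(BJ)/def2-SVP in the gas phase. Beside it stands a -23.6 kcal/mol reaction energy in electronic energy between the separate, relaxed molecules of the two sides at B3LYP-D3(BJ)/6-31G(d)//B3LYP-D3(BJ)/def2-SVP in the gas phase. Set against B3LYP-D3(BJ)/def2-SVP, B3LYP-D3(BJ)/6-31G(d)//B3LYP-D3(BJ)/def2-SVP moves the barrier, counted from the separated molecules, by 0.3 kcal/mol, which counts as about the same, both in electronic energy in the gas phase.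

What happens with a second name before the slash? It comes with two basis sets, and each has to be asked separately. The first pairing gives a barrier of 12.6 kcal/mol in electronic energy above the separated molecules at PBE0-D3(BJ)/def2-SVP//B3LYP-D3(BJ)/def2-SVP in the gas phase. Its companion is a -33.3 kcal/mol reaction energy in electronic energy between the separate, relaxed molecules of the two sides at PBE0-D3(BJ)/def2-SVP//B3LYP-D3(BJ)/def2-SVP in the gas phase. Set against B3LYP-D3(BJ)/def2-SVP, PBE0-D3(BJ)/def2-SVP//B3LYP-D3(BJ)/def2-SVP lowers the barrier, counted from the separated molecules, by 2.8 kcal/mol, both in electronic energy in the gas phase. The second pairing comes to a barrier of 16.4 kcal/mol in electronic energy above the separated molecules at PBE0-D3(BJ)/def2-TZVP//B3LYP-D3(BJ)/def2-SVP in the gas phase. Next to it the step has a -27.5 kcal/mol reaction energy in electronic energy between the separate, relaxed molecules of the two sides at PBE0-D3(BJ)/def2-TZVP//B3LYP-D3(BJ)/def2-SVP in the gas phase. Set against B3LYP-D3(BJ)/def2-SVP, PBE0-D3(BJ)/def2-TZVP//B3LYP-D3(BJ)/def2-SVP moves the barrier, counted from the separated molecules, by 0.9 kcal/mol, which counts as about the same, both in electronic energy in the gas phase.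

And a third name, on a basis set of its own? The step now shows a barrier of 17.7 kcal/mol in electronic energy above the separated molecules at M06-2X/6-311+G(d,p)//B3LYP-D3(BJ)/def2-SVP in the gas phase. With it comes a -27.5 kcal/mol reaction energy in electronic energy between the separate, relaxed molecules of the two sides at M06-2X/6-311+G(d,p)//B3LYP-D3(BJ)/def2-SVP in the gas phase. Set against B3LYP-D3(BJ)/def2-SVP, M06-2X/6-311+G(d,p)//B3LYP-D3(BJ)/def2-SVP raises the barrier, counted from the separated molecules, by 2.2 kcal/mol, both in electronic energy in the gas phase.

One level remains, and the same two questions go to it. The saddle point stands at a barrier of 20.3 kcal/mol in electronic energy above the separated molecules at ωB97M-V/def2-TZVP//B3LYP-D3(BJ)/def2-SVP in the gas phase. For the whole step there is a -28.4 kcal/mol reaction energy in electronic energy between the separate, relaxed molecules of the two sides at ωB97M-V/def2-TZVP//B3LYP-D3(BJ)/def2-SVP in the gas phase. Set against B3LYP-D3(BJ)/def2-SVP, ωB97M-V/def2-TZVP//B3LYP-D3(BJ)/def2-SVP raises the barrier, counted from the separated molecules, by 4.8 kcal/mol, both in electronic energy in the gas phase.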